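Let us put the two starting structures side by side on the board: `COC(=O)[N-:8][N+:5](C)=[CH2:9]` and `FC(F)(F)[C:2]#[CH:3]`. Reading the left-hand molecule, N8 carries the ester group and a formal negative charge, and it is bonded to N5, which bears a methyl group, a formal positive charge and a double bond to the methylene end C9. In the right-hand molecule, a triple bond joins C2, which bears the trifluoromethyl group, to C3, which bears a hydrogen. The ends of the left-hand molecule, N8 and C9, can close onto the two ends of that triple bond, and there are two ways to pair them.

One pairing is the substituted carbon at carbon path, `COC(=O)[N-:8][N+:5](C)=[CH2:9].FC(F)(F)[C:2]#[CH:3]>>COC(=O)[N:8]1[N:5](C)[CH2:9][C:2](C(F)(F)F)=[CH:3]1`. Here C9-C2 forms and N8-C3 forms. The other is the substituted carbon at nitrogen path, `COC(=O)[N-:8][N+:5](C)=[CH2:9].FC(F)(F)[C:2]#[CH:3]>>COC(=O)[N:8]1[N:5](C)[CH2:9][CH:3]=[C:2]1C(F)(F)F`. Here C9-C3 forms and N8-C2 forms, and C2 with its trifluoromethyl group ends up bonded to N8. The products are the isomers `COC(=O)[N:8]1[CH:3]=[C:2](C(F)(F)F)[CH2:9][N:5]1C` and `COC(=O)[N:8]1[C:2](C(F)(F)F)=[CH:3][CH2:9][N:5]1C`, each a five-membered ring. On either path C9-N5 drops to a single bond, and the link between C2 and C3 is drawn double in the product. The same two molecules go in, and the pairing of the ends is all that differs.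

That leaves us three questions. How far have the new bonds come at each transition state? How high is each barrier? And what differs between the two transition states?

For the terms we use, by bond order is meant the Wiberg bond order in the IAO basis, by charge the IAO charge, at B3LYP-D3(BJ)/def2-SVP. We take the substituted carbon at carbon path now. C9-C2 has covered 21% of the way to its product bond order at the transition state of the substituted carbon at carbon path, and N8-C3 has covered 22% of the way to its product bond order. How do those two bonds stand against each other? At the transition state of the substituted carbon at carbon path, N8-C3 and C9-C2 are about equally far along.

Now we turn to the substituted carbon at nitrogen path, where C2 and C3 have traded partners. C9-C3 has covered 26% of the way to its product bond order at the transition state of the substituted carbon at nitrogen path, and N8-C2 has covered 20% of the way to its product bond order. Where do these saddle points stand on the way from reactants to products? The transition state is early in both paths.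

Now we come to the heights. The level is ωB97M-V/def2-TZVP//B3LYP-D3(BJ)/def2-SVP in the gas phase, the energies are given in electronic energy and a barrier is counted from the separated molecules, unless something else is named. Setting the two paths beside each other, from the substituted carbon at carbon path to the substituted carbon at nitrogen path the barrier in electronic energy above the separated molecules at ωB97M-V/def2-TZVP//B3LYP-D3(BJ)/def2-SVP in the gas phase goes up by 4.1 kcal/mol, from 0.4 kcal/mol to 4.5 kcal/mol. For the fork as we drew it, the substituted carbon at carbon path is favoured over the substituted carbon at nitrogen path, of the paths computed.

What differs between the two transition states? On the atoms of the left-hand molecule, the two paths are about the same in the charge on C9 and the charge on N8, all at the transition state. C2 and C3 are the atoms to look at next. Each pair of charges here opens with the carbon bonding to C9. We read a charge of -0.17 e on C2 at the transition state of the substituted carbon at carbon path and a charge of -0.11 e on C3. Across the fork we read a charge of -0.21 e on C3 at the transition state of the substituted carbon at nitrogen path and a charge of -0.07 e on C2.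

And the two products? The reaction energy in electronic energy between the separate, relaxed molecules of the two sides at ωB97M-V/def2-TZVP//B3LYP-D3(BJ)/def2-SVP in the gas phase on the substituted carbon at carbon path, -75.3 kcal/mol, is lower than that on the substituted carbon at nitrogen path, -68.8 kcal/mol.

We end on a second reading of the two barriers. The barrier in electronic energy above the separated molecules at B3LYP-D3(BJ)/def2-SVP in the gas phase on the substituted carbon at carbon path, -4.5 kcal/mol, is lower than that on the substituted carbon at nitrogen path, -0.8 kcal/mol.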